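`C=C[CH2:2][CH2:9][S@:8](C)=[O:6]>>C=C[CH:2]=[CH2:9].C[S:8][OH:6]`

`C[S@:8](=[O:6])[CH2:9][CH2:2]C(F)(F)F>>C[S:8][OH:6].FC(F)(F)[CH:2]=[CH2:9]`

Taken from left to right as drawn, each of the two reactions is a sulfoxide syn elimination.

The but-3-enyl member and the 3,3,3-trifluoropropyl member share the same reacting atoms: on the left-hand side of each stands one sulfoxide, in which S8 bears a methyl group, O6 and C9, C9 is joined to C2, and C2 bears H2. On the right-hand side of each stand two molecules: an alkene, and a small sulfur compound in which the methyl group is on S8, S8 is joined to O6, and O6 bears the former H2. The right-hand side has the new bond H2-O6, C2-C9 rises to a double bond, and O6-S8 drops to a single bond; H2-C2 and C9-S8 are gone. The changed group is the one on C2: an ethenyl group in the but-3-enyl member, a trifluoromethyl group in the 3,3,3-trifluoropropyl member. On the left-hand side it sits on C2, an atom whose bonds change; on the right-hand side it sits on C2 of the alkene, at one end of the new double bond.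

Right-hand side less left-hand side, taken between the separate, relaxed molecules of the two sides: that is either member's reaction energy; neither the level nor the medium changes: each number is a reaction energy at B3LYP-D3(BJ)/def2-SVP in the gas phase; which member has the lower, that is the more negative, reaction energy is said only for differences above 1.0 kcal/mol; the same structures, optimised at B3LYP-D3(BJ)/def2-SVP, are used for both kinds of energy, and the harmonic frequencies come from that level; in the free energies the temperature is 298.15 K and each molecule is an ideal gas at 1 atm; where one molecule becomes two, vibration is traded for the free motion of a further molecule, and the entropy so gained puts the reaction energy in free energy below the electronic one. In electronic energy the reaction energy of the but-3-enyl member is 7.2 kcal/mol and that of the 3,3,3-trifluoropropyl member 14.9 kcal/mol; the two differ by 7.7 kcal/mol, with the but-3-enyl member the lower. In free energy, -7.1 kcal/mol is computed as the reaction energy of the but-3-enyl member, -0.1 kcal/mol as that of the 3,3,3-trifluoropropyl member, so that the but-3-enyl member lies 7.0 kcal/mol lower. Subtracting the but-3-enyl member's reaction energy from the 3,3,3-trifluoropropyl member's gives the energy of a formal exchange: the 3,3,3-trifluoropropyl member's reaction forwards, the but-3-enyl member's backwards. On going from electronic energy to free energy the reaction energy of the but-3-enyl member shifts by -14.3 kcal/mol, the one of the 3,3,3-trifluoropropyl member by -15.0 kcal/mol; the difference reads +7.7 kcal/mol in electronic energy and +7.0 kcal/mol in free energy and so changes by 0.7 kcal/mol. Within the class (80 counted pairs from 76 reactions), the median shift of a reaction energy is 15.6 kcal/mol in size, the median change of a difference 0.8 kcal/mol; eight in ten differences change by 1.4 kcal/mol or less; of 46 pairs with a lower member in electronic energy, that member is still the lower in free energy in 36, the other one in none, and the call is too close in 10; this pair was itself counted for the class. On a further pair from this class, the difference in electronic energy serves as the estimate in free energy, to within 1.4 kcal/mol eight times out of ten; the lower member stays the lower in 36 of 46 pairs that can be ranked; single reaction energies are shifted at least twice as much, 15.6 kcal/mol against 0.8 kcal/mol in the median; agreement between the two settings is counted; the accuracy of the harmonic treatment is a separate matter. Carried over unchanged, this pair's difference would be off by 0.7 kcal/mol, within the 1.4 kcal/mol allowed; the but-3-enyl member stays the lower member, in electronic energy and in free energy.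

How often such an estimate holds was counted on some computed cases of the class; for further cases it may hold less often.

The def2-SVP basis is too small for the bonds of oxidised sulfur. On the same geometries the more reliable ωB97M-V/def2-TZVP gives electronic reaction energies of +15.3 kcal/mol for the but-3-enyl member and +21.5 kcal/mol for the 3,3,3-trifluoropropyl member. In free energy that makes +6.5 kcal/mol for the 3,3,3-trifluoropropyl member, which is uphill, not downhill.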